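I start with the drawing. `Nc1cc[cH:8][c:3]2c1nc[cH:5][c:1]2-[c:2]1[c:4]([CH3:7])ccc(NC(=O)c2ccc(Cl)c(C(F)(F)F)c2)[cH:10]1` I enter at the far end, on a benzene ring with a chlorine and a trifluoromethyl group. From there an amide carbonyl leads to the amide nitrogen, and that nitrogen sits on a second benzene ring. The carbon bearing it is bonded to C10, and C10 is bonded to C2. The bond C2-C1 then joins this ring to a quinoline. The quinoline has its ring nitrogen in the ring holding C5, and an amino group on its other ring. Start and end are drawn alike, and no bond forms or breaks. Only C2-C1 moves. What happens here is the passage of two linked aromatic rings through a common plane. I want to know where my numbers come from before I use them. OrbMol v2 (a neural network potential) supplied geometries and energies. Next to the axis, C3 belongs to a fused ring, C5 bears a hydrogen, C4 bears a methyl group and C10 bears a hydrogen.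

The drawing leaves me with questions. Which edges meet in the passage? How far does one ring turn against the other? How tight do the contacts get? Does the bond itself stretch? What does the passage cost?

In the flat form C4 lines up with C5, and C10 with C3. At the outset the twist of one ring against the other is about 75°, at the top 9°, at the finish about 75°. At the top the torsion angle C4-C2-C1-C3 comes to 168°. Where C4 passes C5, the nearest approach is H7···H5 at 1.92 Å. On the edge where C10 faces C3, the closest contact at the top is H10···H8 at 1.63 Å. C2-C1 comes to 1.51 Å at the top, against 1.49 Å at the outset and 1.49 Å at the finish. At the outset the angle C2-C1-C5 is 121°, at the top 119°, at the finish 120°.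

I turn to the energies. Energies are gas-phase electronic energy, measured from the starting form, where nothing else is named. I read a barrier of 20.3 kcal/mol in electronic energy. The path was traced from a single starting conformer. Beside it I set 22.7 kcal/mol as the free energy of activation at 298 K (low modes after Grimme). The end lies at 0.2 kcal/mol in electronic energy against the start, which counts as level, and in free energy at 298 K, end minus start is 0.2 kcal/mol. I go back to the origin of these figures. The potential was built to copy ωB97M-V/def2-TZVPD. Then I turn the ring the other way in my head. The passage with C4 facing C3 was not computed.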